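Start with what is drawn, and keep your eye on two neighbouring carbons: `C[O:3][C@@:9](C)(O)[CH2:4][NH2:6]>>C[O:3][CH2:4][C@@:9](C)(O)[NH2:6]`. On the left, C9 carries a methyl group, a hydroxyl group and the methoxy oxygen O3, and its neighbour C4 is a methylene carbon bearing the amino nitrogen N6. On the right, C9 keeps its methyl and hydroxyl groups and holds N6, while C4 holds O3. What has to happen? C9-N6 forms and C4-O3 forms, while C9-O3 breaks and C4-N6 breaks. Nothing is added or lost: the two groups trade places between the two carbons. At the transition state the reacting atoms form a ring of four atoms.

What can you reason from the structures alone? The forecaster reasoned that the hydroxyl group at C9 would support electron deficiency at that carbon. It concluded that C9-O3 would be the weakest link and would loosen first. The amino nitrogen was thought to be the best nucleophile present, and it should lean over toward C9 as the methoxy oxygen departs. The forecaster expected C9-N6 to change before C4-N6. Then O3 should swing over to C4 and C4-N6 should break, so the forecaster concluded that the path would run in two stages. The transition state should be central because the motions of both halves would overlap there. The forecaster argued that two bonds must weaken before the new ones are worth anything, which should make this swap costly for a neutral molecule.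

Now walk along the path with me. What follows is electronic energy at B3LYP-D3(BJ)/def2-SVP in the gas phase wherever nothing else is named, with each barrier counted from the minimum at the reactant end of the path. For the bonds, by bond order is meant the Wiberg bond order in the IAO basis, by charge the IAO charge. Look at C9 and its two partners, O3 and N6: at 26% of the stretch of the path in which the bonds change the electronic energy at B3LYP-D3(BJ)/def2-SVP in the gas phase is 56.1 kcal/mol above the minimum at the reactant end of the path, with C9-N6 at 2.15 Å (bond order 0.09), C4-O3 at 2.38 Å (0.02), C9-O3 at 2.06 Å (0.51), C4-N6 at 1.47 Å (0.97).

Do the bonds change all at once or one after the other? Along the path C9-O3 changes before C9-N6. Turn to N6. The blind forecast that C9-N6 would change before C4-N6 along the path stays open: the calculation does not settle it. And the course of the path as a whole? The forecast that the path would run in two stages does not hold: along the path the bonds change in one stage.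

Where does the transition state lie? The transition state lies at 57% of the stretch of the path in which the bonds change. How do the two breaking bonds stand there? C9-O3 is further along than C4-N6 at the transition state. The blind forecast that the transition state would be central holds: the four forming and breaking bonds have made 50% of their change in bond order at the transition state, on average: by that measure (under 40% early, over 60% late) it is central; where it lies on the way, in per cent of the stretch, is another measure.

How high is that saddle? The calculation gives a barrier in electronic energy above the minimum at the reactant end of the path at ωB97M-V/def2-TZVP//B3LYP-D3(BJ)/def2-SVP in the gas phase that comes to 90.3 kcal/mol. Beside it stands a barrier in electronic energy above the minimum at the reactant end of the path at B3LYP-D3(BJ)/def2-SVP in the gas phase that comes to 88.8 kcal/mol. The blind forecast of 58.0 kcal/mol for the barrier in electronic energy above the minimum at the reactant end of the path at B3LYP-D3(BJ)/def2-SVP in the gas phase came out 30.8 kcal/mol too low.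

Now turn to C4, with O3 and N6 around it: at 99% of the stretch of the path in which the bonds change the electronic energy at B3LYP-D3(BJ)/def2-SVP in the gas phase is 22.9 kcal/mol above the minimum at the reactant end of the path, with C9-N6 at 1.50 Å (bond order 0.95), C4-O3 at 1.56 Å (0.88), C9-O3 at 2.45 Å (0.02), C4-N6 at 2.19 Å (0.06). At 99% of that stretch the path is not yet at its end: the energy there lies 20.4 kcal/mol above the minimum at the product end of the path. The step has a reaction energy in electronic energy between the minima at the two ends of the path at B3LYP-D3(BJ)/def2-SVP in the gas phase that comes to 2.5 kcal/mol.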